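In `[CH2:1]=[NH+:4][CH2-:2].COC(C[C:6]#[CH:3])OC>>COC(C[C:6]1=[CH:3][CH2:1][NH:4][CH2:2]1)OC`, two bonds have to be made, C1-C3 and C2-C6, while C1-N4 drops to a single bond, C3-C6 goes from a triple to a double bond, and no bond has to be broken outright. One partner is a chain of three atoms: the methylene carbon C1 is double-bonded to N4, and N4 is single-bonded to a second methylene carbon, C2. N4 carries a hydrogen and the positive formal charge, C2 the negative one, and the molecule as a whole is neutral. The other partner is an alkyne with a hydrogen on its end carbon C3; the inner carbon C6 carries a methylene group, and that methylene is joined to a carbon bearing a hydrogen and two methoxy groups. C1 and C2 carry hydrogens alone, and the one substituent at a reacting atom is the chain on C6. In the product these atoms make up a new ring of five atoms, in which N4 is neutral and bears a hydrogen, C1 and C2 are uncharged methylene carbons, and C3 and C6 are the two alkene carbons.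

We have computed 39 reactions of this reaction's class ourselves and counted them into a card (a summary in numbers, counted over reactions of one class); as drawn, each of them is a 1,3-dipolar cycloaddition of an azomethine ylide to an alkyne; they all pair an azomethine ylide with a terminal alkyne; of each the card counts the path that bonds the substituted carbon of the alkyne to an unsubstituted carbon end of the dipole; their size: 7 to 11 non-hydrogen atoms in all. Electronic energies throughout, at ωB97M-V/def2-TZVP//B3LYP-D3(BJ)/def2-SVP in the gas phase; barriers are measured from the separated molecules. The barriers on the card centre on a median of -0.1 kcal/mol and, for eight of ten, stay between -2.4 kcal/mol and 1.9 kcal/mol; a minus sign means a saddle point that lies below the separated molecules. With each member left out in turn, the median of the others misses its barrier by 1.7 kcal/mol on the mean and comes within two kcal/mol for 69% of them. For this reaction, left out of the count, the card says -0.2 kcal/mol. 1.6 kcal/mol is the barrier from this reaction's own calculation. The range of eight in ten of the card's barriers has this one inside it. The estimate came out 1.8 kcal/mol too low, a miss about as large as the card's mean error of 1.7 kcal/mol. For the two forming bonds the card keeps two counts: one of the shorter and one of the longer in each reaction; at the saddle point, the card has one forming bond between 2.39 Å and 2.53 Å (C1-C3, set beside the card's shorter ones; the two are equally long here) in eight of ten reactions and estimates 2.51 Å; calculated: 2.52 Å; the card has the other forming bond between 2.51 Å and 2.66 Å (C2-C6, set beside the card's longer ones) in eight of ten reactions and estimates 2.55 Å; calculated: 2.52 Å.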